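A: How high is the barrier for this step?

B: Begin with the drawing. `[Pd+:5]<-1(<-[P:4](C)(C)CC[P:6]1(C)C)[C@@H:2]([CH2:1]c1ccc(cc1[N+]([O-])=O)CN1C(CN(CC(=O)O)C1=O)=O)C(OC)=O>>[PdH+:5]<-1<-2(<-[CH:1](c3c([N+](=O)[O-])cc(cc3)CN3C(=O)CN(C3=O)CC(O)=O)=[CH:2]1C(=O)OC)<-[P:6](CC[P:4]2(C)C)(C)C`

The drawing shows a beta-hydride elimination at cationic palladium.

A: Where do the figures come from?

B: Energies and structures are those of the neural network potential OrbMol v2.

A: What sits on the metal?

B: At the start Pd5 bears bis(dimethylphosphino)ethane. P4 and P6 close a five-membered ring with Pd5 through two carbons. At the start H1 and C1 are held by Pd5 in an agostic contact that is not drawn. The whole bears one positive charge, and no counterion was included.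

A: And the bonds in play?

B: As drawn, Pd5-H1 forms, and C1-H1 breaks; C1 joins Pd5 as part of the bound alkene. C2 keeps its methyl ester. C1 keeps its aryl ring, which carries a nitro group ortho to C1 and, para to C1, a methylene leading to a five-membered ring with two nitrogens, two carbonyl groups and an acetic acid arm. On Pd5, C2 lies opposite P4 at the start and the former H1 opposite P6 at the end, and no rearranged form was examined. At the end the two groups on the bound alkene stand on opposite sides of the double bond. This is a single step of the cycle, from a complex treated as already formed.

A: The forecaster saw a note on the starting form, the drawing and the kind of step, and no number. The forecaster reasoned that the start was already a tight agostic cation, with C1-H1 stretched and Pd5-H1 short, which left little beyond a hydrogen slide from C1 to the metal. It took such transfers at cationic late metals to have small barriers, and it judged the methyl groups on phosphorus too small to add strain. It thought the ester on C2 strengthened the metal-carbon bond and left the forming alkene electron-poor, a weak partner for a cation, which pushed the barrier up somewhat. It also thought the aryl on C1, with its ortho nitro group, bore developing positive charge poorly, though conjugation of the forming alkene with the ring helped, and it dismissed the remote tail. It settled on a barrier somewhat above that of a simple alkyl, with Pd5-H1 almost at its hydride length at the transition state and C1-H1 clearly broken but still in contact.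

B: OrbMol v2 aims to copy ωB97M-V/def2-TZVPD; a small network taught at this level on similar steps corrected the electronic energies. Zero-point energy is left out of the electronic energies, while a hydrogen moves in this step. Barriers start from the starting form, as gas-phase electronic energy. The computation shows a climb of 5.1 kcal/mol to the saddle point. The barrier is that of one starting conformer. The forecast of 6.0 kcal/mol for the barrier ended up 0.9 kcal/mol too high. The step ends 1.0 kcal/mol above its start.

A: What of the hydrogen?

B: C1-H1 is 1.14 Å in the first minimum and 1.69 Å at the saddle. The guess of 1.48 Å for C1-H1 at the saddle proved 0.21 Å too short. Pd5-H1 passes from 1.59 Å in the transition structure to 1.58 Å in the second minimum. For Pd5-H1 at the saddle point the guess stood at 1.63 Å, 0.04 Å too long.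

A: And the carbons?

B: Pd5-C1 is 2.38 Å in the first minimum and 2.28 Å in the transition structure. Pd5-C2 is 2.05 Å in the first minimum, 2.15 Å at the transition state and 2.27 Å in the second minimum. At the transition state C2-C1 comes to 1.41 Å; it is 1.51 Å in the first minimum and 1.37 Å in the second minimum.

A: And the phosphorus atoms?

B: Pd5-P6 goes from 2.23 Å through 2.31 Å in the transition state to 2.35 Å. Pd5-P4 comes to 2.28 Å at the saddle, against 2.34 Å in the first minimum and 2.24 Å in the second minimum. The angle P4-Pd5-H1 is 91° at the saddle and 75° in the second minimum.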